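The structures are `C(CNc1nc2ccccc2[nH]1)N(CC)Cc1cc(cc([c:6]1[O-:7])Cl)Cl.[CH2:2]([Br:9])C=C>>c12ccccc1nc(NCCN(Cc1cc(Cl)cc(Cl)[c:6]1[O:7][CH2:2]C=C)CC)[nH]2.[Br-:9]`. In the substrate, O7 carries the negative charge and is bonded to ring carbon C6. One ring neighbour of C6 bears a chlorine, and the other bears the methylene group that links the ring to the tertiary amine nitrogen. In the allyl bromide, C2 carries Br9 and stands next to the carbon-carbon double bond. In the product, O7 is bonded to C2, and Br9 is a bromide anion. So O7-C2 forms and C2-Br9 breaks.

The change drawn is an SN2 attack on an alkyl halide by an aryloxide.

How high is the barrier of this step? In which kind of energy is it quoted, and from which zero?

The numbers need a convention: barriers start from the separated molecules, in gas-phase electronic energy, save where noted. A neural network potential named OrbMol v2 yielded energies and coordinates. In that setting the calculation gives this step a barrier of 15.7 kcal/mol, in electronic energy, above the separate molecules. The path was followed from a single initial conformer.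

What becomes of this number when the kind of energy changes? The free energy here treats low modes after Grimme: the entropy of each vibration lies between that of a harmonic oscillator and that of a free rotor, nearer the rotor the softer the vibration, while zero-point energy and enthalpy stay harmonic. Free energy (298 K, 1 atm, Grimme's treatment of low modes) instead of electronic energy raises the barrier counted from the separate molecules by 13.1 kcal/mol. The saddle point then carries a barrier of 28.8 kcal/mol, in free energy, above the isolated molecules.

Which zero remains to be settled. Two partners offer two: each molecule on its own, or the two held together in one minimum. How far apart do these lie? From the partners' complex the electronic barrier is 5.3 kcal/mol higher than from the isolated molecules. The calculation yields a barrier of 21.0 kcal/mol, in electronic energy, above the partners' complex. Its free-energy counterpart is a barrier of 20.9 kcal/mol, in free energy, above the two partners' complex. The potential was fitted to ωB97M-V/def2-TZVPD.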